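Study notes, one step: `C[C@@H](c1cc2cc(-c3c(F)ccc(c3)OC(F)(F)F)ccc2o1)[CH2:1].O=C(OC)[CH:9]=[CH2:4]>>C(OC)([CH:9][CH2:4][CH2:1][C@H](c1cc2cc(-c3c(F)ccc(c3)OC(F)(F)F)ccc2o1)C)=O`.

C1 is the radical carbon, a methylene end on a stereocentre that carries a methyl group and the benzofuran ring. C4 is the methylene end of the methyl acrylate, and C9 next to it bears the ester group. One bond forms, C1-C4, and C4-C9 falls to a single bond. In the product C9 carries the radical centre, next to the ester group. What happens here is an addition of a carbon radical to an alkene that carries an acceptor group.

What would one expect from the structures alone? The forecaster reasoned that the primary radical at C1 is fairly nucleophilic. It reasoned that the ester group lowers the acrylate's empty orbital and that this orbital suits the radical's singly occupied orbital. The forecaster concluded that polar assistance would give an early transition state. The forming bond should remain long there. The forecaster judged the intrinsic barrier for the addition to be small. It pictured the acrylate held by dispersion against the large ring system in the reactants. Part of that contact should be lost when the acrylate moves to the radical centre, which would add to the barrier.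

Now the geometry: how long are the two bonds at the transition state? The optimised structure shows C1-C4 of length 2.34 Å in the transition state and C4-C9 at 1.35 Å at the saddle point. The guess of 2.30 Å for C1-C4 turned out 0.04 Å too short. For scale, the other optimised structures give C4-C9 of length 1.33 Å at the reactant end, then C1-C4 at 1.54 Å at the end of the path and C4-C9 at 1.49 Å at the product end of the path.

How high is the climb? Gas-phase electronic energy is meant, counted from the complex of the two partners. Structures and energies come from OrbMol v2, which is a neural network potential. The step costs a 5.4 kcal/mol barrier. The blind forecast of 7.5 kcal/mol for the barrier lay 2.1 kcal/mol too high. Where does the step finish? The calculation closes it with a reaction energy of -29.0 kcal/mol, from start to end of the path. The barrier counts from one arrangement and conformer of the partners, and a lower one is not ruled out. The potential mimics ωB97M-V/def2-TZVPD.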